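`[BH3-:8][NH3+:3].Fc1ccc([C:2](C2CC2)=[O:6])cc1>>[BH2:8][NH2:3].Fc1ccc([C@H:2](C2CC2)[OH:6])cc1`

`[BH3-:8][NH3+:3].Clc1ccccc1[C:2](C1CC1)=[O:6]>>[BH2:8][NH2:3].Clc1ccccc1[C@@H:2](C1CC1)[OH:6]`

Taken from left to right as drawn, the one reaction is a transfer of two hydrogens from an amine borane to a carbonyl group and so is the other.

Both the 4-fluorophenyl member and the 2-chlorophenyl member hold the same amine borane on the left-hand side, with B8 joined to N3, beside a ketone whose carbonyl carbon C2 carries a cyclopropyl ring and is double-bonded to O6. On the right-hand side of each stands the boron-nitrogen molecule without H8 and H3, uncharged as drawn, beside a secondary alcohol in which C2 carries the former H8 and O6 carries the former H3. Two bonds are new on the right-hand side, H8-C2 and H3-O6. Two are gone, B8-H8 and H3-N3. C2-O6 drops to a single bond, and the formal charges drawn on B8 and N3 are absent from the right-hand side. The one group that is changed is the aryl ring on C2, an atom whose bonds change, and it stands there on both sides. In the 4-fluorophenyl member that group is a 4-fluorophenyl ring, with fluorine on the ring carbon para to the one bonded to C2. In the 2-chlorophenyl member it is a 2-chlorophenyl ring, with chlorine on a ring carbon ortho to the one bonded to C2, next to that carbon.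

The same structures, those optimised in the gas phase, are used in both media; the reaction energies compared are electronic ones, from the single level B3LYP-D3(BJ)/def2-SVP; one definition serves both members: right-hand side less left-hand side, taken between the separate, relaxed molecules of the two sides; two reaction energies within 1.0 kcal/mol of each other are too close to call; otherwise the more negative one is named as the lower.

In the gas phase the reaction energy of the 4-fluorophenyl member is -12.7 kcal/mol and that of the 2-chlorophenyl member -17.3 kcal/mol; the two differ by 4.6 kcal/mol, with the 2-chlorophenyl member the lower.

In a conductor-like polarizable continuum model of toluene, -6.7 kcal/mol is computed as the reaction energy of the 4-fluorophenyl member, -11.4 kcal/mol as that of the 2-chlorophenyl member; the 2-chlorophenyl member's reaction energy is the lower of the two, by 4.7 kcal/mol.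

Subtracting the 4-fluorophenyl member's reaction energy from the 2-chlorophenyl member's gives the energy of a formal exchange: the 2-chlorophenyl member's reaction forwards, the 4-fluorophenyl member's backwards.

On going from the gas phase to the conductor-like model of toluene the reaction energy of the 4-fluorophenyl member shifts by +6.0 kcal/mol, the one of the 2-chlorophenyl member by +5.9 kcal/mol; the difference was -4.6 kcal/mol and becomes -4.7 kcal/mol: a change of 0.1 kcal/mol.

For 271 pairs from 249 reactions of the class, a reaction energy shifts by 5.8 kcal/mol in the median, a difference by 0.4 kcal/mol (sizes only); eight in ten differences change by 0.7 kcal/mol at most; a lower member is named in the gas phase in 198 pairs; in the conductor-like model of toluene that member stays lower in 190, gives way in none, and the call is too close in 8; this pair was itself counted.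

Looking ahead to the next pair of this class, the difference in the gas phase is kept as the estimate in the conductor-like model of toluene, with 0.7 kcal/mol either way covering eight cases out of ten; the ranking is kept in 190 of 198 ranked pairs; one reaction energy alone shifts by 5.8 kcal/mol in the median, at least double the 0.4 kcal/mol of a difference; the accuracy of the continuum model is not what these counts test.

For this pair the rule is off by 0.1 kcal/mol, a miss within the 0.7 kcal/mol that covers eight pairs in ten; in the gas phase as in the conductor-like model of toluene, the lower reaction energy belongs to the 2-chlorophenyl member.

How often such an estimate holds was counted on some computed cases of the class; for further cases it may hold less often.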